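On seeing `C[Si](C)(C)C/[CH:7]=[CH:9]/[CH2:4][O:2][CH:1]=[CH2:3]`, the forecaster thought of a vinyl ether part made of C3, C1 and O2, tied through the oxygen to an allyl part made of C4, C9 and C7. As drawn, the product is `C[Si](C)(C)C[C@H:7]([CH2:3][CH:1]=[O:2])[CH:9]=[CH2:4]`. C3-C7 forms and O2-C4 breaks, while the two double bonds move to new places, and the reacting atoms make a ring of six in a chair.

What would the trimethylsilylmethyl group on C7 do to the barrier? The forecaster reasoned that the oxygen-bearing part would take on some negative character at the saddle point, and that the allyl part would take on some positive character at its two ends. It reasoned that the carbon-silicon bond next to C7 should support such a positive centre, so the barrier should come below that of an unsubstituted parent. The forecaster assumed that carrying the group at the bond-forming end would cost little in a chair.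

What of the geometry? The forecaster pictured a forming bond that would still be long. The breaking bond was expected to be stretched by a smaller amount. With both bonds thought to stand about midway, the forecaster concluded that the transition state would be central.

A sceptic asks what must be known before any of this can be weighed, and the geometry comes to hand before the energy. Is the stationary point a true saddle at all? The optimised structure has a single imaginary frequency of 416i cm-1. How long is the new carbon-carbon contact there? The calculation finds a C3-C7 distance of 2.37 Å at the transition state, to be set against a C3-C7 distance of 1.54 Å at the product end of the path. On that contact, the blind forecast of 2.25 Å for C3-C7 at the transition state came out 0.12 Å too short, which counts as a hit. Next comes the carbon-oxygen bond. It starts from an O2-C4 distance of 1.43 Å at the reactant end of the path and reaches an O2-C4 distance of 1.97 Å at the transition state. The forecast of 1.95 Å for O2-C4 came out 0.02 Å too short, which counts as a hit.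

Lengths alone say nothing on how much bonding is left, and a definition is needed here: by bond order is meant the Wiberg bond order in the IAO basis, by charge the IAO charge, at B3LYP-D3(BJ)/def2-SVP. The saddle point then shows a C3-C7 bond order of 0.30 at the transition state and an O2-C4 bond order of 0.40. How far along is each bond? In the computed structure C3-C7 has covered 31% of the way to its product bond order, and O2-C4 has covered 58% of the way to its product bond order. As for the pair as a whole, on average the two forming and breaking bonds stand at 44% of their change in bond order. Where on the path does that put the saddle point? The blind forecast that the transition state would be central holds: the saddle point is central.

Which bond moves in the imaginary mode? There O2-C4 makes up 57% of the stretching of the two forming and breaking bonds in the imaginary mode. Regarding the sequence, along the path O2-C4 changes before C3-C7, and along the path the bonds change in one stage.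

Now the energy, and a convention has to be fixed beforehand: what follows is electronic energy at ωB97M-V/def2-TZVP on geometries from B3LYP-D3(BJ)/def2-SVP in the gas phase wherever nothing else is named, with each barrier counted from the reactant at its lowest located minimum. Where does the reaction end? The two sides are linked by a reaction energy in electronic energy between the separate, relaxed molecules of the two sides at ωB97M-V/def2-TZVP//B3LYP-D3(BJ)/def2-SVP in the gas phase that comes to -13.5 kcal/mol. Does the height of the saddle depend on the functional? One method yields a barrier of 27.4 kcal/mol in electronic energy above the reactant at its lowest located minimum at B3LYP-D3(BJ)/def2-SVP in the gas phase. Another yields a barrier of 29.1 kcal/mol in electronic energy above the reactant at its lowest located minimum at PBE0-D3(BJ)/def2-TZVP//B3LYP-D3(BJ)/def2-SVP in the gas phase. The number to be judged is a barrier of 32.7 kcal/mol in electronic energy above the reactant at its lowest located minimum at ωB97M-V/def2-TZVP//B3LYP-D3(BJ)/def2-SVP in the gas phase. Against this value, the blind forecast of 26.0 kcal/mol for the barrier in electronic energy above the reactant at its lowest located minimum at ωB97M-V/def2-TZVP//B3LYP-D3(BJ)/def2-SVP in the gas phase came out 6.7 kcal/mol too low.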